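`CC[N+:2](=[CH2:1])[O-:3].c1coc([C:8]#[N:9])n1>>CC[N:2]1[CH2:1][N:9]=[C:8](c2ncco2)[O:3]1`

`CC[N+:2](=[CH2:1])[O-:3].FC(F)(F)[C:8]#[N:9]>>CC[N:2]1[CH2:1][N:9]=[C:8](C(F)(F)F)[O:3]1`

As drawn, from left to right, either reaction is a 1,3-dipolar cycloaddition of a nitrone to a cyano group.

The nitrone is the same in both reactions: a methylene carbon, C1, double-bonded to N2, which also carries an ethyl group and the oxygen O3, with a formal plus charge on N2 and a formal minus charge on O3. The other partner in each case is a nitrile, with C8 triple-bonded to N9. In the oxazol-2-yl member, C8 carries an oxazole ring of five atoms, one of them oxygen and one nitrogen, joined through the carbon that lies between those two. In the trifluoromethyl member, C8 carries a carbon with three fluorines on it. That group is the one change between the members, and it sits directly on an atom that gains a bond. Two new bonds form, C1-N9 and O3-C8, and neither reaction breaks a bond as drawn. C1-N2 drops to a single bond, and N9-C8 drops to a double bond. Each product is a neutral five-membered ring running N2, C1, N9, C8, O3 and back to N2, with the ethyl group still on N2 and the changed group still on C8.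

The geometries come from B3LYP-D3(BJ)/def2-SVP for both levels; electronic energy and the gas phase hold for every barrier here; the two barriers have one kind of zero: the separated molecules; at 1.0 kcal/mol or less a gap counts as too close to call. For the oxazol-2-yl member the barrier at M06-2X/def2-TZVP is 11.5 kcal/mol, for the trifluoromethyl member it is 5.2 kcal/mol: the trifluoromethyl member has the lower one, by 6.3 kcal/mol. At ωB97M-V/def2-TZVP the barrier is 10.7 kcal/mol for the oxazol-2-yl member and 4.9 kcal/mol for the trifluoromethyl member: the two lie 5.8 kcal/mol apart, and the trifluoromethyl member has the lower barrier. Set against M06-2X/def2-TZVP, ωB97M-V/def2-TZVP moves the oxazol-2-yl member's barrier by -0.8 kcal/mol and the trifluoromethyl member's by -0.3 kcal/mol; taken as the trifluoromethyl member's barrier less the oxazol-2-yl member's, the gap is -6.3 kcal/mol at M06-2X/def2-TZVP and -5.8 kcal/mol at ωB97M-V/def2-TZVP, a move of 0.5 kcal/mol. Among 46 counted pairs that 40 reactions of the class form, a gap moves by 0.3 kcal/mol in the median where a barrier moves by 1.3 kcal/mol (sizes alone), and by 0.5 kcal/mol or less in eight pairs of ten; counted over the 31 pairs whose gap is called at M06-2X/def2-TZVP: the same order at ωB97M-V/def2-TZVP in 29, the other order in none, too close to call in 2; the count holds this pair too. As for a further pair of this class, the gap at ωB97M-V/def2-TZVP is estimated as the gap at M06-2X/def2-TZVP, plus or minus 0.5 kcal/mol in eight cases of ten; the barriers themselves move at least twice as far: 1.3 kcal/mol in the median against 0.3 kcal/mol; how true either level is lies outside these numbers. With 0.5 kcal/mol, the move of this pair's gap lies within the 0.5 kcal/mol that eight of ten keep; the order of the two holds, with the trifluoromethyl member the lower at M06-2X/def2-TZVP as at ωB97M-V/def2-TZVP.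

How often such an estimate holds was counted on some computed cases of the class; for further cases it may hold less often.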